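What course does the step `COC(=O)[c:9]1[n:3][n:1][cH:11][n:7][n:4]1.CC(C)[C:10]#[CH:8]>>COC(=O)[C@:9]12[N:3]=[N:1][C@H:11]([N:7]=[N:4]1)[C:10](C(C)C)=[CH:8]2` take, how high is its barrier, and where does its transition state lie?

The ring of `COC(=O)[c:9]1[n:3][n:1][cH:11][n:7][n:4]1` holds the two reacting carbons. C9 carries the ester group and is bonded to N3 and N4; C11 carries a hydrogen and is bonded to N1 and N7. In `[CH:8]#[C:10]C(C)C` the isopropyl group sits on C10 and a hydrogen sits on C8. Two bonds form, C9-C8 and C11-C10. In `COC(=O)[C@:9]12[CH:8]=[C:10](C(C)C)[C@H:11]([N:1]=[N:3]1)[N:7]=[N:4]2` N3-N1 and N4-N7 are drawn as double bonds, C9-N3, C9-N4, N1-C11 and N7-C11 as single bonds, and C8-C10 as a double bond. The step drawn here, read from left to right, is a Diels-Alder reaction of an azine with an alkyne.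

The forecaster reasoned that the ester group would make the ring a strong acceptor. It thought that the alkyne would be only weakly activated. The forecaster concluded that the addition should be accessible but not fast. It reasoned that the isopropyl group would push electron density toward C8. The forecaster mistakenly judged that C9 should be the more electrophilic ring carbon because of the ester group, which in fact makes the far carbon, C11, the more electrophilic one. It concluded that C9-C8 should change before C11-C10. Both bonds should still develop across one stage without an intermediate. The forecaster argued that a strong acceptor and a strongly exothermic step should put the transition state early, with both new bonds still long.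

Now the path from the reactant end. What follows is electronic energy at B3LYP-D3(BJ)/def2-SVP in the gas phase, with each barrier counted from the complex of the two partners, wherever nothing else is named. Throughout, the bond orders are of Wiberg's kind, in the IAO basis.

Where does the transition state lie? The transition state lies at 44% of the stretch of the path in which the bonds change. The climb to that point comes out as a barrier that comes to 19.2 kcal/mol in electronic energy above the complex of the two partners at ωB97M-V/def2-TZVP//B3LYP-D3(BJ)/def2-SVP in the gas phase. Beside it stands a barrier that comes to 17.1 kcal/mol in electronic energy above the complex of the two partners at B3LYP-D3(BJ)/def2-SVP in the gas phase. The blind forecast of 21.0 kcal/mol for the barrier in electronic energy above the complex of the two partners at B3LYP-D3(BJ)/def2-SVP in the gas phase proved 3.9 kcal/mol too high. On the place of the saddle point along the reaction, the blind forecast that the transition state would be early holds: the two forming bonds have made 30% of their change in bond order at the transition state, on average: by that measure (under 40% early, over 60% late) it is early; where it lies on the way, in per cent of the stretch, is another measure.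

Now to C9-C8 and C11-C10: 49% of the way along the stretch of the path in which the bonds change, the electronic energy at B3LYP-D3(BJ)/def2-SVP in the gas phase lies 16.6 kcal/mol above the complex of the two partners; C9-C8 measures 2.09 Å (bond order 0.41), C11-C10 measures 2.17 Å (0.36).

Do C9-C8 and C11-C10 change together or one after the other? The blind forecast that C9-C8 would change before C11-C10 along the path does not hold: along the path C9-C8 and C11-C10 change together. As for the shape of the path, the forecast that the path would run in one stage holds: along the path the bonds change in one stage.

Then to C9-C8 and C11-C10 once more: 97% of the way along the stretch of the path in which the bonds change, the electronic energy at B3LYP-D3(BJ)/def2-SVP in the gas phase lies 25.3 kcal/mol below the complex of the two partners; C9-C8 measures 1.58 Å (bond order 0.96), C11-C10 measures 1.59 Å (0.94).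

The path goes on beyond the point at 97% of that stretch: the energy there is still 12.0 kcal/mol above the minimum at the product end of the path. The calculation gives a reaction energy that comes to -37.3 kcal/mol in electronic energy between the minima at the two ends of the path at B3LYP-D3(BJ)/def2-SVP in the gas phase.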